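What has to happen in `C/[N+:9]([CH2-:8])=[CH:5]\C#N.CC(C)(C)[C:6]#[CH:1]>>CC(C)(C)[C:6]1=[CH:1][C@H:5](C#N)[N:9](C)[CH2:8]1`, and how high is the barrier on the way there?

Start with the bonds. Two new bonds have to be made, C5-C1 and C8-C6, and C1-C6 drops to a double bond, from the triple bond drawn in the alkyne. Nothing comes apart.

Now take the partners one at a time and read each off as drawn. The ylide `[CH2-:8]/[N+:9](C)=[CH:5]/C#N` has a three-atom chain at its core: C8, N9 and C5. C8 is a methylene end with a formal negative charge. N9 carries the formal positive charge and a methyl group, and a double bond joins it to C5. C5 carries one hydrogen and the cyano group. The alkyne `[CH:1]#[C:6]C(C)(C)C` has two reacting carbons: C6 bears the tert-butyl group and C1 bears a hydrogen.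

The two ends of the ylide, C8 and C5, are the atoms that meet the alkyne, one at each of its carbons. The labels say which goes where: C8 binds C6, the carbon with the tert-butyl group, and C5 binds C1, the carbon with the hydrogen.

Now the product, `C[N:9]1[CH2:8][C:6](C(C)(C)C)=[CH:1][C@@H:5]1C#N`. Its ring has five atoms: C6, C1, C5, N9 and C8, in that order around the ring. N9 has three single bonds, to C5, C8 and the methyl group, and it bears no formal charge. C8 bears none either, and it is a methylene group of the ring. C1 and C6 are joined by the ring's double bond, and C1 stands between C6, with its tert-butyl group, and C5, with its cyano group. C5 is a stereocentre, with the cyano group, a hydrogen, N9 and C1 around it.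

That is the change as drawn; its barrier takes a calculation.

No structure was relaxed in a solvent: each number there rests on single points at the gas-phase geometries and is set against the gas phase; energies are electronic, at B3LYP-D3(BJ)/def2-SVP, the barrier counted from the complex of the two partners; 0.5 kcal/mol or less counts as about the same.

The calculation gives this step a barrier of 8.6 kcal/mol in the gas phase.

Acetonitrile raises the barrier by 1.3 kcal/mol in the conductor-like model and raises it by 1.2 kcal/mol in SMD.

Toluene raises the barrier by 0.6 kcal/mol in the conductor-like model and raises it by 0.5 kcal/mol in SMD: the second counts as about the same as in the gas phase.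

Acetonitrile leaves the barrier 0.7 kcal/mol above where toluene leaves it, both in the conductor-like model.

Charges are IAO charges.

The labelled atoms are C8, N9 and C5 of the ylide and C6 and C1 of the alkyne; at them C5-C1 and C8-C6 form and C1-C6 drops to a double bond.

Signs aside, the labelled atoms bear 0.12 e less charge at the transition state than at the reactant end of the path.

Of every 100 steps computed alike whose labelled atoms bear over 0.10 e less charge, signs aside, at the transition state, acetonitrile in the conductor-like model lowers the barrier in 31, leaves it about the same in 37 and raises it in 32: this step is one of the 32 with the higher barrier; in SMD acetonitrile raises this step's barrier.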